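How far does the barrier of this step depend on the kind of calculation, and what should I allow for on a next step of its class?

Begin with what sits on the reacting atoms in `C=[C:9]([C:5](N)=O)[CH2:1][O:4]O>>C=[C:9]=[CH2:1].N[C:5](=O)[O:4]O`: the carbonyl carbon C5 of a primary amide group stands on the alkene carbon C9, and next to C9 stands the methylene carbon C1, which bears a hydroperoxy group through O4.

The steps of one class all share one pattern of changing bonds between the same elements; in this step a carbon-oxygen bond forms, a carbon-carbon bond breaks, a carbon-oxygen bond breaks and a carbon-carbon single bond becomes a double bond; the members are steps that start from one molecule, taken from two public data sets and computed anew.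

The class takes in which changing bonds share an atom and leaves out all else in a structure; in size the members go up to 10 non-hydrogen atoms.

Let us take the reactant `C=[C:9]([CH2:1][O:4]O)[C:5](N)=O` one atom at a time. C9 holds a terminal methylene group by its double bond, and its two single bonds go to C5 and C1. C5 bears the carbonyl oxygen and the amino group. C1 bears two hydrogens and O4, and O4 is joined to the terminal oxygen of the peroxide link, which carries a hydrogen. In this step C5-O4 forms, C5-C9 breaks, C1-O4 breaks and C1-C9 rises to a double bond. At the saddle point C1, O4, C5 and C9 form a ring of four atoms. The products are two molecules: the allene `C=[C:9]=[CH2:1]`, in which C9 bears two double bonds, and `N[C:5](=O)[O:4]O`, in which C5 bears O4 where it once bore C9.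

The geometries come from B3LYP-D3(BJ)/def2-SVP; the barriers, electronic energies in the gas phase, count from the minimum at the reactant end of the path.

Between M06-2X/def2-TZVP and ωB97M-V/def2-TZVP this step's barrier moves by -2.2 kcal/mol: from 85.0 kcal/mol to 82.8 kcal/mol.

That move has a median of -2.2 kcal/mol in its class (343 steps computed alike) and runs from -3.1 kcal/mol to -0.5 kcal/mol in eight of ten: this step lies inside that span.

What carries over to a next step computed alike is the barrier at M06-2X/def2-TZVP plus the class's median, with an allowance of 1.7 kcal/mol, as an estimate of the barrier at ωB97M-V/def2-TZVP: of the steps counted, eight of ten or more bear that out.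

Two distances for this step: 2.2 kcal/mol between its barriers at M06-2X/def2-TZVP and at ωB97M-V/def2-TZVP as they stand, 0.0 kcal/mol once the median is added (82.8 kcal/mol): the latter is within the allowance.

This step belongs to the 343 steps counted.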